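`C[C:5]1(OO)[O:7]C[CH:3](C)[O:6]1`

Bonds to keep straight, by label: C3-O7, C3-O6, O7-C5 and C5-O6, all in `C[C:5]1(OO)[O:7]C[CH:3](C)[O:6]1>>C[C:5](OO)=[O:6].C[CH:3]1C[O:7]1`. What changes in this step is this: a carbon-oxygen bond forms, two carbon-oxygen bonds break and a carbon-oxygen single bond becomes a double bond; the class of this step holds steps that start from one molecule, taken from two public data sets and computed anew, that share one pattern of such changes with it. The sorting looks at the changing bonds and at which of them share an atom, at nothing beyond in the molecule; the members hold up to 10 non-hydrogen atoms.

Reactant, for my own later reference: one five-membered ring, made of C5, O7, a methylene carbon, C3 and O6. C5 is the ring carbon between the two oxygens, and it also bears a methyl group and a hydroperoxy group. C3 bears a methyl group and one hydrogen, and it is bonded to O6 and to the methylene carbon. O7 links that methylene carbon to C5, and O6 links C3 to C5. Now the changes. C3-O6 breaks and O7-C5 breaks, which opens the ring at two places. C3-O7 forms. C5-O6 rises to a double bond. At the transition state, C3, O7, C5 and O6 make a ring of four atoms. Two molecules come out. One is an epoxide, whose new three-membered ring holds C3, O7 and the methylene carbon. The other is a peroxy acid, with O6 now the carbonyl oxygen on C5.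

B3LYP-D3(BJ)/def2-SVP, gas phase, for energies, geometries and harmonic frequencies alike; in this class one molecule passes through the saddle point, and both barriers count from the minimum at the reactant end of the path. A barrier with zero-point energy is the electronic barrier plus the change in the energy that vibrations retain at absolute zero. This step has an electronic barrier of 70.8 kcal/mol; with zero-point energy it stands at 67.3 kcal/mol: a correction of -3.5 kcal/mol. 110 steps of the class are counted: their median correction is -2.7 kcal/mol, and four of five run from -3.4 kcal/mol to -1.6 kcal/mol; this step's correction lies under that range. With only the electronic barrier of a further step in hand: take off 2.7 kcal/mol, keep 1.1 kcal/mol as margin; at least four of five counted steps lay inside. Tried on this step: 70.8 kcal/mol with 2.7 kcal/mol taken off comes to 68.1 kcal/mol; the calculation gives 67.3 kcal/mol: 0.8 kcal/mol off, inside the margin; the margin is the greater distance from the median to an end of the range, so a step past the end nearer the median may still fall inside it.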